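The question is which bonds have to be made and broken, between which labelled atoms, and how high the barrier is in the step `O=[C:6]=[CH:5]C(F)(F)F.O=[C:1]=[CH:3]C(F)(F)F>>O=[C:6]1[C@@H:5](C(F)(F)F)[C:1](=O)[C@@H:3]1C(F)(F)F`.

The step drawn here, read from left to right, is a [2+2] cycloaddition of two ketenes to a cyclobutane-1,3-dione.

C5-C1 forms and C6-C3 forms, each joining one molecule to the other. C5-C6 drops to a single bond inside the one molecule, and C3-C1 drops to a single bond inside the other. No atom leaves: every atom of both molecules stands in the product.

One ketene, `O=[C:6]=[CH:5]C(F)(F)F`, has C6 as its carbonyl carbon, doubly bonded to oxygen and to C5. C5 bears one hydrogen and a trifluoromethyl group. The other ketene, `O=[C:1]=[CH:3]C(F)(F)F`, is the same compound, and its labels name the matching positions: C1 is the carbonyl carbon, doubly bonded to oxygen and to C3, and C3 bears one hydrogen and a trifluoromethyl group. The two molecules therefore differ by their labels alone.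

Each new bond links a carbonyl carbon of one molecule to the carbon bearing the trifluoromethyl group in the other: C1 pairs with C5, and C6 pairs with C3.

The product, `O=[C:6]1[C@@H:5](C(F)(F)F)[C:1](=O)[C@@H:3]1C(F)(F)F`, holds a new four-membered ring in which the carbonyl carbons C6 and C1 alternate with C5 and C3. Both carbon-oxygen double bonds remain as drawn. C6 and C1 are now ketone carbons, each with two ring neighbours. C5 and C3 are now stereocentres, each bearing two ring carbons, one hydrogen and a trifluoromethyl group.

Both barriers are electronic energies in the gas phase, counted from the separated molecules, on geometries from B3LYP-D3(BJ)/def2-SVP.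

This step's barrier is 19.6 kcal/mol at B3LYP-D3(BJ)/def2-SVP and 24.1 kcal/mol at B3LYP-D3(BJ)/def2-TZVP: it moves by +4.5 kcal/mol.

Among the 99 steps of its class computed alike the median move is +3.0 kcal/mol; between +1.7 kcal/mol and +4.0 kcal/mol lie eight of ten: this step lies over the upper end of that span.

For a next step of this class computed alike: add the class's median to the barrier at B3LYP-D3(BJ)/def2-SVP and allow for 1.3 kcal/mol: in eight of ten or more of these steps the sum lay that near the barrier at B3LYP-D3(BJ)/def2-TZVP.

For this step the sum is 22.6 kcal/mol and the barrier at B3LYP-D3(BJ)/def2-TZVP 24.1 kcal/mol: 1.5 kcal/mol apart, outside the allowance; taken as it is, the barrier at B3LYP-D3(BJ)/def2-SVP misses that at B3LYP-D3(BJ)/def2-TZVP by 4.5 kcal/mol; this step is itself among the 99 steps counted.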